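The boron in this ring can shift to either neighbouring carbon: how high is the barrier for each shift, and what tells the two shifts apart?

Begin with the drawing. The reactant is `C[B:2](C)[C@H:1]1[CH:5]=[CH:3][CH:4]=[C:9]1c1c(F)c(F)c(F)c(F)c1F`. It has a five-membered carbon ring. C1 is the one saturated ring carbon, and it carries a hydrogen and the dimethylboryl group, attached through B2. C1 has two ring neighbours. C5 is a CH carbon, doubly bonded to C3. C9 carries the pentafluorophenyl group and is doubly bonded to C4. C3 and C4 are both CH carbons joined by a single bond. So boron has two places to go, one on each side of C1.

The shift to C5 is `C[B:2](C)[C@H:1]1[CH:5]=[CH:3][CH:4]=[C:9]1c1c(F)c(F)c(F)c(F)c1F>>C[B:2](C)[C@@H:5]1[CH:1]=[C:9](c2c(F)c(F)c(F)c(F)c2F)[CH:4]=[CH:3]1`. Here B2-C5 forms and B2-C1 breaks. C1-C9 rises to a double bond and C3-C4 rises to a double bond, while C5-C3 drops to a single bond and C4-C9 drops to a single bond. Boron ends on C5, a carbon that also bears a hydrogen, and C9 stays an unsaturated carbon carrying the pentafluorophenyl group.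

The shift to C9 is `C[B:2](C)[C@H:1]1[CH:5]=[CH:3][CH:4]=[C:9]1c1c(F)c(F)c(F)c(F)c1F>>C[B:2](C)[C@@:9]1(c2c(F)c(F)c(F)c(F)c2F)[CH:1]=[CH:5][CH:3]=[CH:4]1`. Here B2-C9 forms and B2-C1 breaks. C1-C5 rises to a double bond and C4-C3 rises to a double bond, while C9-C4 drops to a single bond and C3-C5 drops to a single bond. C9 ends as a saturated ring carbon carrying both boron and the pentafluorophenyl group.

What should one expect from the drawings alone? The forecaster reasoned that the aryl group would act on the whole ring and would single out neither end. The forecaster reasoned that the surroundings of the receiving carbon would do the sorting. Arrival at C9 would make a quaternary carbon bearing both the boryl group and the aryl ring. The aryl ring would then have to twist out of conjugation with the remaining diene. Arrival at C5 should leave C9 trigonal, with its aryl group in full conjugation with the diene. The forecaster argued that this conjugation would lower the barrier leading to that product. The forecaster expected that the shift away from the group would have the lower barrier. The forecaster guessed a definite size for the gap as well.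

What follows is electronic energy at ωB97M-V/def2-TZVP on geometries from B3LYP-D3(BJ)/def2-SVP in the gas phase wherever nothing else is named, with each barrier counted from the reactant at its lowest located minimum. The blind forecast that the shift away from the group path would have the lower barrier holds: the barrier in electronic energy above the reactant at its lowest located minimum at ωB97M-V/def2-TZVP//B3LYP-D3(BJ)/def2-SVP in the gas phase on the shift onto the substituted carbon path, 7.2 kcal/mol, is higher than that on the shift away from the group path, 4.9 kcal/mol. On the size of the separation, the blind forecast of 4.0 kcal/mol for the gap by which the shift away from the group path would lie below the other, both barriers taken in electronic energy above the reactant at its lowest located minimum at ωB97M-V/def2-TZVP//B3LYP-D3(BJ)/def2-SVP in the gas phase, came out 1.7 kcal/mol too large, which counts as a hit.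

Now walk each path to its transition state. Take the shift to C5. Its transition state has lengths of 1.77 Å for B2-C5 and 1.83 Å for B2-C1 at the transition state of the shift away from the group path. The transition state of the shift away from the group path is central.

Turn to the shift to C9. Its transition state has lengths of 1.77 Å for B2-C9 and 1.86 Å for B2-C1 at the transition state of the shift onto the substituted carbon path. The transition state of the shift onto the substituted carbon path is late.

Set the two paths side by side. The shift away from the group path is favoured over the shift onto the substituted carbon path, of the paths computed. The barrier in electronic energy above the reactant at its lowest located minimum at ωB97M-V/def2-TZVP//B3LYP-D3(BJ)/def2-SVP in the gas phase of the shift onto the substituted carbon path lies 2.3 kcal/mol above that of the shift away from the group path.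

What do the two transition states share, and where do they part? Charges are IAO charges and bond orders are Wiberg bond orders in the IAO basis, at B3LYP-D3(BJ)/def2-SVP. The two paths are about the same in the B2-C1 distance, the charge on B2 and the charge on C1, all at the transition state. On the receiving carbons, the transition states carry -0.19 e on C5 at the transition state of the shift away from the group path and -0.07 e on C9 at the transition state of the shift onto the substituted carbon path.

Now the two products. The reaction energy in electronic energy between the separate, relaxed molecules of the two sides at ωB97M-V/def2-TZVP//B3LYP-D3(BJ)/def2-SVP in the gas phase on the shift onto the substituted carbon path, 4.9 kcal/mol, is higher than that on the shift away from the group path, 2.2 kcal/mol.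

One further pair of barriers completes the comparison. The barrier in electronic energy above the reactant at its lowest located minimum at B3LYP-D3(BJ)/def2-SVP in the gas phase on the shift onto the substituted carbon path, 9.8 kcal/mol, is higher than that on the shift away from the group path, 6.4 kcal/mol.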